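`C[Si](C)(C)O[C:5](/[CH:3]=[CH:1]\[CH:8]=[CH2:7])=[CH2:6]`

A trimethylsilyloxy group sits on C5, one atom in from the end of the chain, and it is the only substituent the chain carries: `C[Si](C)(C)O[C:5](/[CH:3]=[CH:1]\[CH:8]=[CH2:7])=[CH2:6]>>C[Si](C)(C)O[C:5]1=[CH:3][CH:1]=[CH:8][CH2:7][CH2:6]1`. As drawn, from left to right, this step is a 6 pi electrocyclic ring closure. The reactant `[CH2:7]=[CH:8]/[CH:1]=[CH:3]\[C:5](=[CH2:6])O[Si](C)(C)C` is an open chain of six carbons, running C6, C5, C3, C1, C8, C7. Three double bonds are drawn in it, C5-C6, C1-C3 and C7-C8, and the single bonds C3-C5 and C8-C1 link them. The double bond C1-C3 in the middle is drawn cis, with C5 and C8 on the same side of it. Both ends of the chain are methylene groups: C6 and C7 each carry two hydrogens. C5 carries no hydrogen; it bears the oxygen, and the silicon on that oxygen holds three methyl groups. C3, C1 and C8 each carry one hydrogen and nothing else beyond the chain. Of the two carbons that join, C6 is bonded to the oxygen-bearing carbon, and C7 is bonded to C8, a carbon with one hydrogen.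

C7-C6 forms between the two methylene ends, and it is the one new bond. C5-C6 drops to a single bond, C7-C8 drops to a single bond and C1-C3 drops to a single bond. C3-C5 rises to a double bond and C8-C1 rises to a double bond. No atom or group leaves, and the carbon-oxygen bond on C5 and the silicon-oxygen bond stay as drawn. New in the product `C[Si](C)(C)O[C:5]1=[CH:3][CH:1]=[CH:8][CH2:7][CH2:6]1` is a six-membered carbon ring, in which C6 and C7 are two neighbouring methylene groups and the oxygen with its silyl group stands on a ring carbon of a double bond.

In this class one molecule passes through the saddle point; level, geometries and harmonic frequencies: B3LYP-D3(BJ)/def2-SVP; an ideal gas, 298.15 K, 1 atm; barriers count from the reactant at its lowest located minimum. From electronic to Gibbs free energy a barrier adds three changes: zero-point energy, thermal enthalpy, and entropy times minus the temperature. This reaction's barrier: 28.5 kcal/mol in electronic energy, 28.5 kcal/mol in free energy; the correction is 0.0 kcal/mol. In the 173 reactions counted for this class the median correction is +0.8 kcal/mol, four in five from 0.0 kcal/mol to +1.3 kcal/mol; here it lies at the lower end of that range. A margin of 0.8 kcal/mol around the electronic barrier plus 0.8 kcal/mol took in at least four in five of these reactions: keep it for a further reaction. This reaction's own sum, 29.3 kcal/mol, misses the computed 28.5 kcal/mol by 0.8 kcal/mol: inside the margin.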